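The bonds that have to be made and broken in `O=[N+]([O-])c1cccc(/[N:6]=[CH:2]/[CH:1]=[CH:8]\[CH3:5])c1>>O=[N+]([O-])c1cccc([NH:6]/[CH:2]=[CH:1]\[CH:8]=[CH2:5])c1` are H5-N6, which forms, and H5-C5, which breaks. As drawn, from left to right, this step is a [1,5] sigmatropic shift of hydrogen from a methyl group, cis to the imine carbon and facing the lone pair of nitrogen, to the nitrogen of a 1-azadiene, giving a dienamine. The left side is a single molecule, `[CH3:5]/[CH:8]=[CH:1]\[CH:2]=[N:6]\c1cccc([N+](=O)[O-])c1`, an imine in which N6 bears a benzene ring with a nitro group meta to that nitrogen. In this molecule, N6 carries no hydrogen. The open chain runs from N6 through C2, C1 and C8 to the methyl carbon C5, and H5 is one of the three hydrogens on C5. C2-N6 is drawn with the ring and C1 on opposite sides, and the double bond between C1 and C8 is drawn cis. The right side is also a single molecule, `[CH2:5]=[CH:8]/[CH:1]=[CH:2]\[NH:6]c1cccc([N+](=O)[O-])c1`. C5-C8 rises to a double bond, and C8-C1 drops to a single bond. C1-C2 rises to a double bond, and C2-N6 drops to a single bond. C5 is now a methylene end with two hydrogens. N6 is now a secondary amine nitrogen, bearing the former H5, the benzene ring and C2. C1-C2 is drawn cis, with N6 and C8 on one side of it. Everything here is at B3LYP-D3(BJ)/def2-SVP in the gas phase, the geometries and harmonic frequencies too; throughout this class one molecule becomes another; a reaction energy here is the product side's energy less the reactant side's, taken between the reactant and the product, each at its lowest located minimum; each species counts as an ideal gas at 1 atm, 298.15 K; what is called the entropy term is minus the temperature times the change of entropy: plus where entropy is lost, minus where it is gained. A correction of -0.3 kcal/mol leads from this step's reaction energy of 0.4 kcal/mol in electronic energy to 0.1 kcal/mol in free energy. By itself the entropy term is -0.9 kcal/mol: no molecule is gained or lost, so almost none of the free motion becomes vibration, or vibration free motion; the rest of the correction, +0.6 kcal/mol, is zero-point energy and thermal enthalpy. Over all 17,607 computed steps in which one molecule becomes another, whatever their class, none larger than 26 non-hydrogen atoms, the corrections have +0.1 kcal/mol as their median, and four in five of them lie from -1.6 kcal/mol to +3.1 kcal/mol; where no class is known, the rule by the count of molecules adds nothing to the electronic reaction energy; keep a margin of 3.0 kcal/mol. Among 193 counted steps of this class the median correction is +1.1 kcal/mol; +0.3 kcal/mol to +1.9 kcal/mol holds four in five; the step told here stands under that range. With the class known, add 1.1 kcal/mol to a further step's electronic reaction energy to get the one in free energy, with a margin of 0.8 kcal/mol, and at least four in five of the counted corrections lie that near the median; a margin here is on the correction alone, not on the reaction energy's own accuracy; 0.8 kcal/mol on a median correction of 1.1 kcal/mol: more than half: what the class adds for a further step is the direction of the correction more than a number. Worked on this step, the rule by the count of molecules keeps 0.4 kcal/mol; the calculation has 0.1 kcal/mol; the two lie 0.3 kcal/mol apart, inside the count's margin of 3.0 kcal/mol. With the class known, 0.4 kcal/mol plus 1.1 kcal/mol comes to 1.5 kcal/mol, which leaves 1.4 kcal/mol to the computed 0.1 kcal/mol, outside the class's margin of 0.8 kcal/mol; here the rule by the count of molecules comes nearer.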